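The groups around the reacting atoms can be read directly from the reaction as drawn, `C[C@H:7]1[CH:3]=[C:6](c2ccncc2)[CH2:5][S:9]1(=O)=O>>C/[CH:7]=[CH:3]\[C:6](c1ccncc1)=[CH2:5].O=[S:9]=O`. The ring of the reactant has five members: S9, C7, C3, C6 and C5. S9 is a sulfonyl sulfur, with two oxygens doubly bonded to it and two ring carbons, C7 and C5, as its remaining neighbours. These two carbons differ. C7 carries a methyl group and one hydrogen and is drawn as a stereocentre, whereas C5 is a methylene group. Between them runs the other side of the ring, C3 and C6, joined by the only double bond of that ring. C3 bears one hydrogen. C6 bears the pyridine ring, attached through the carbon opposite the pyridine nitrogen. Each carbon on sulfur thus stands next to one end of the double bond, and the substituents are placed on the ring carbons as follows: methyl at C7, pyridine at C6, none at C3 or C5.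

The right-hand side holds two species. Sulfur dioxide contains S9, which keeps both of its oxygens. The diene contains the carbon chain C5, C6, C3, C7, with the methyl group and the pyridine ring on the carbons that carried them in the reactant. Counting atoms across the arrow shows that no hydrogen moves. In the diene, C7-C3 is drawn as a cis double bond, with the methyl group and C6 on the same side of it, and C6-C5 ends in a methylene group, so the pyridine ring stands on an inner carbon of the diene. The drawings settle which bonds change; what they leave open is the height of the barrier.

No structure was relaxed in a solvent: each number there rests on single points at the gas-phase geometries and is set against the gas phase; energies are electronic, at B3LYP-D3(BJ)/def2-SVP, the barrier counted from the minimum at the reactant end of the path; 0.5 kcal/mol or less counts as about the same. For the loss of sulfur dioxide from the ring, the calculation gives a barrier of 23.4 kcal/mol in the gas phase. For acetonitrile, the conductor-like model raises the barrier by 1.8 kcal/mol; SMD raises it by 1.9 kcal/mol. For toluene, the conductor-like model raises the barrier by 1.0 kcal/mol; SMD raises it by 1.0 kcal/mol. Of the two solvents in the conductor-like model, acetonitrile gives the higher barrier, by 0.8 kcal/mol. The charges are IAO charges. The labelled atoms are, as drawn, the ring carbons C7, C3, C6 and C5 and the sulfur S9; at them C7-S9 and C5-S9 break, C7-C3 and C6-C5 each rise to a double bond, and C3-C6 drops to a single bond. At the transition state the labelled atoms bear 0.63 e less charge, signs aside, than at the reactant end of the path. Take 100 steps computed alike whose labelled atoms bear over 0.10 e less charge, signs aside, at the transition state: acetonitrile in the conductor-like model lowers the barrier in 31 of them, leaves it about the same in 35 and raises it in 34; this step is among the 34 with the higher barrier; in SMD acetonitrile raises this step's barrier. With the geometries unchanged, a better level, ωB97M-V/def2-TZVP, gives this step a gas-phase barrier of 37.4 kcal/mol.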